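A pyridine ring fused to an imidazolone ring is joined, through a nitrogen of the cage, to a bridged bicyclic diamine in `[N:4]1([CH2:6][C@H]2N(c3nc4c(cc3)n(c(n4C)=O)CC(C)(C)C)C[C@@H:3]1CC2)[C:1](=[O:2])[c:5]1csnn1`, case A. The imidazolone nitrogens bear a methyl group and a neopentyl group. The energies and structures stem from OrbMol v2, a neural network potential. The other nitrogen of the cage, N4, is bonded to the bridgehead carbon C3, the methylene carbon C6 and the carbonyl carbon C1, which holds O2 and C5 of a thiadiazole ring. The step, each time, is a rotation around the bond from carbon to nitrogen in a tertiary amide. At the outset C3 of case A stands on the side of O2, and at the finish C6 does. C1-N4 of case A is 1.35 Å at the outset, 1.42 Å at the top and 1.35 Å at the finish. C1-C5 of case A turns as well on the way.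

A piperazine ring with a phenyl group on one carbon forms the core of `c1cccc([C@@H]2N(C[CH2:10][N:7]([CH2:9]2)[C:8](=[O:12])[C:11](C)(C)C)C(Nc2ccc(cc2)OC)=O)c1`, case B. One ring nitrogen belongs to a urea that leads to a benzene ring with a methoxy group opposite the urea nitrogen. The other, N7, carries C8, which holds O12 and the tert-butyl carbon C11. On the ring, C9 leads to the carbon with the phenyl group, and C10 leads to a methylene carbon. C10 and C9 of case B trade places: C10 is on the side of O12 at the outset, C9 at the finish. C8-N7 of case B is 1.38 Å at the outset, 1.44 Å at the top and 1.37 Å at the finish. A turn about C8-C11 of case B comes with the motion. The potential aims to copy ωB97M-V in def2-TZVPD.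

A thiazole ring fused to a partly saturated nitrogen ring forms the core of `c1(ccccc1)C#Cc1nc2c([CH2:14][N:16]([C:15](=[O:13])[CH2:18]C)[CH2:17]C2)s1`, case C, and an alkyne links the thiazole to a phenyl ring. The ring nitrogen N16 lies between C14 and C17 and bears C15, which holds O13 and an ethyl group through C18. C14 is bonded directly to the thiazole ring, and C17 reaches it through a further methylene carbon. C17 and C14 of case C trade places: C17 is on the side of O13 at the outset, C14 at the finish. C15-N16 of case C moves from 1.37 Å through 1.45 Å at the top to 1.37 Å. The group joined through C18-C15 of case C turns as well.

The molecules differ in more than the groups next to the axis. Each axis links a carbonyl carbon to a nitrogen held in a ring. How do the barriers of these amides rank? The scale is gas-phase electronic energy, from the starting form. The calculation locates a saddle point 19.2 kcal/mol above the start for case A. It gives a barrier of 8.9 kcal/mol for case B and a climb of 14.2 kcal/mol to the saddle point for case C. A single starting conformer stands behind each barrier. The end of case A lies at 0.3 kcal/mol against the start, which counts as level. Each molecule has one located saddle point here, and others may exist. The second minimum of case B sits 2.0 kcal/mol above the first. The end of case C lies at 0.4 kcal/mol against the start, which counts as level. Ranked by rising barrier: case B, case C, case A.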